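`C=C/C=C/[c:4]1o[cH:9][cH:5][cH:2]1.COC(=O)[CH:8]=[CH2:6]`

I begin with the atoms. One molecule is a five-membered ring with one oxygen. C4 sits right beside that oxygen and carries a four-carbon chain with two double bonds. C9 sits on the oxygen's other side and carries hydrogen. C2 and C5 complete the ring. The other molecule carries the methyl ester group on C8, and C6 is its bare methylene end. The step as drawn: `C=C/C=C/[c:4]1o[cH:9][cH:5][cH:2]1.COC(=O)[CH:8]=[CH2:6]>>C=C/C=C/[C@@:4]12O[C@@H:9]([CH:5]=[CH:2]1)[CH2:6][C@@H:8]2C(=O)OC`.

As drawn, from left to right, this step is a Diels-Alder reaction.

I read the changes off the drawing. C4-C8 forms. C9-C6 forms. C4-C2 and C5-C9 each drop to a single bond. C2-C5 rises to a double bond. C8-C6 drops to a single bond. The ring oxygen ends up as a bridge between C4 and C9. At the transition state the reacting atoms form a ring of six atoms, and the shape is exo.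

Now my questions. How high is the barrier of this one saddle point? Which number do I mean when I say barrier? How far does it move with the kind of energy, and how far with the method?

I fix my convention: what follows is electronic energy at ωB97M-V/def2-TZVP on geometries from B3LYP-D3(BJ)/def2-SVP in the gas phase, with each barrier counted from the separated molecules, wherever nothing else is named. Bare electronic energy is my starting point, and here the step has a barrier that comes to 16.9 kcal/mol in electronic energy above the separated molecules at ωB97M-V/def2-TZVP//B3LYP-D3(BJ)/def2-SVP in the gas phase.

I add the zero-point term. The calculation arrives at a barrier that comes to 18.2 kcal/mol in electronic energy with zero-point energy above the separated molecules at ωB97M-V/def2-TZVP//B3LYP-D3(BJ)/def2-SVP in the gas phase. On the geometry's own level, the barrier, counted from the separated molecules, rises by 1.3 kcal/mol when electronic energy with zero-point energy takes the place of electronic energy at B3LYP-D3(BJ)/def2-SVP in the gas phase.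

The enthalpy of activation is the heat content of the saddle point minus that of the separated molecules. For this step I get a barrier that comes to 17.6 kcal/mol in enthalpy above the separated molecules at ωB97M-V/def2-TZVP//B3LYP-D3(BJ)/def2-SVP in the gas phase. On the geometry's own level, the barrier, counted from the separated molecules, moves by 0.7 kcal/mol when enthalpy takes the place of electronic energy at B3LYP-D3(BJ)/def2-SVP in the gas phase: the two values count as about the same.

Now free energy, harmonic treatment to begin with. The saddle point has a barrier that comes to 32.1 kcal/mol in free energy (harmonic, 1 atm) above the separated molecules at ωB97M-V/def2-TZVP//B3LYP-D3(BJ)/def2-SVP in the gas phase. On the geometry's own level, the barrier, counted from the separated molecules, rises by 15.2 kcal/mol when free energy (harmonic, 1 atm) takes the place of electronic energy at B3LYP-D3(BJ)/def2-SVP in the gas phase.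

I swap the treatment of the low modes. That brings me to a barrier that comes to 32.6 kcal/mol in free energy (low modes after Grimme, 1 atm) above the separated molecules at ωB97M-V/def2-TZVP//B3LYP-D3(BJ)/def2-SVP in the gas phase. Again on the geometry's own level, the barrier, counted from the separated molecules, rises by 15.7 kcal/mol when free energy (low modes after Grimme, 1 atm) takes the place of electronic energy at B3LYP-D3(BJ)/def2-SVP in the gas phase.

The standard state is my last switch. With harmonic modes I reach a barrier that comes to 30.2 kcal/mol in free energy (harmonic, 1 M) above the separated molecules at ωB97M-V/def2-TZVP//B3LYP-D3(BJ)/def2-SVP in the gas phase, and the barrier, counted from the separated molecules, rises by 13.3 kcal/mol when free energy (harmonic, 1 M) takes the place of electronic energy at B3LYP-D3(BJ)/def2-SVP in the gas phase. With the low modes after Grimme I reach a barrier that comes to 30.7 kcal/mol in free energy (low modes after Grimme, 1 M) above the separated molecules at ωB97M-V/def2-TZVP//B3LYP-D3(BJ)/def2-SVP in the gas phase, and the barrier, counted from the separated molecules, rises by 13.8 kcal/mol when free energy (low modes after Grimme, 1 M) takes the place of electronic energy at B3LYP-D3(BJ)/def2-SVP in the gas phase.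

Now the method is my variable. Keeping the structures of the saddle point and of the minima on both sides as B3LYP-D3(BJ)/def2-SVP gave them, the barrier in electronic energy above the separated molecules in the gas phase is 11.3 kcal/mol at B3LYP-D3(BJ)/def2-SVP, 21.7 kcal/mol at B3LYP/6-31G(d), 13.3 kcal/mol at M06-2X/6-31G(d), 8.5 kcal/mol at PBE0-D3(BJ)/def2-SVP and 16.9 kcal/mol at ωB97M-V/def2-TZVP.

I take each one against the geometry's own level. I begin here: from B3LYP-D3(BJ)/def2-SVP to B3LYP/6-31G(d)//B3LYP-D3(BJ)/def2-SVP the barrier, counted from the separated molecules, rises by 10.4 kcal/mol; both barriers are in electronic energy in the gas phase. Next, from B3LYP-D3(BJ)/def2-SVP to M06-2X/6-31G(d)//B3LYP-D3(BJ)/def2-SVP the barrier, counted from the separated molecules, rises by 2.0 kcal/mol; both barriers are in electronic energy in the gas phase. Then, from B3LYP-D3(BJ)/def2-SVP to PBE0-D3(BJ)/def2-SVP//B3LYP-D3(BJ)/def2-SVP the barrier, counted from the separated molecules, falls by 2.8 kcal/mol; both barriers are in electronic energy in the gas phase.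

Where does the step lead? The step has a reaction energy of 3.8 kcal/mol in electronic energy between the minima at the two ends of the path at B3LYP-D3(BJ)/def2-SVP in the gas phase. The step shows a reaction energy of -4.7 kcal/mol in electronic energy between the minima at the two ends of the path at ωB97M-V/def2-TZVP//B3LYP-D3(BJ)/def2-SVP in the gas phase.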